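`Cl[C:8]([CH:2]=[CH2:4])=[CH2:7].O=C1C=C(Cl)C(=O)[CH:3]=[CH:1]1`

Six atoms make up the ring in which the bonds change: C4, C2, C8 and C7 of the diene, and C1 and C3 of the partner `O=C1[CH:1]=[CH:3]C(=O)C(Cl)=C1`. C4-C1 and C7-C3 are the two new bonds. C2-C8 rises to a double bond, while C4-C2, C8-C7 and C1-C3 each drop to a single bond. That is the whole job of this step, and the partner is the same molecule in both reactions.

The one change sits on the diene. The chloro member uses `[CH2:4]=[CH:2][C:8](=[CH2:7])Cl` and the fluoro member uses `[CH2:4]=[CH:2][C:8](=[CH2:7])F`, with the group in question on C8. That carbon stands inside the ring of reacting atoms and takes neither of the new bonds itself. Its neighbour C7 is one end of C7-C3. The other new bond, C4-C1, lies two atoms away from C8, through C2 and on to C4.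

A chemist swapping one group for the other has a few plain questions. How high is the barrier with each group? What happens at the two new bonds, and at C7, the atom beside the change? Where does the step end?

Start with the barrier. Here energies are given in electronic energy at ωB97M-V/def2-TZVP//B3LYP-D3(BJ)/def2-SVP in the gas phase, unless something else is named, and a barrier is counted from the separated molecules. The members are compared by their exo transition states, and the endo ones are left out. In the calculation, from the fluoro member to the chloro member the barrier in electronic energy above the separated molecules at ωB97M-V/def2-TZVP//B3LYP-D3(BJ)/def2-SVP in the gas phase goes down by 1.1 kcal/mol, from 17.2 kcal/mol to 16.1 kcal/mol.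

Now the transition states, one member beside the other. Here by bond order is meant the Wiberg bond order in the IAO basis, by charge the IAO charge, at B3LYP-D3(BJ)/def2-SVP. The bond beside the change comes up for inspection, with C4-C1 as its partner: C7-C3 and C4-C1 are about equally far along at the transition state of the fluoro member, and C7-C3 and C4-C1 are about equally far along at the transition state of the chloro member. As for the place on the path, the transition state is early in both members. Several other readings can be taken in one go: the two members are about the same in the mean share of their change in bond order that the two forming bonds have made, the charge on C4, the charge on C1, the charge on C3 and the synchronicity, all at the transition state.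

C7 is the atom left to look at, bonded to C8 in the diene and heading for C3. On this atom, the charge on C7 at the transition state of the fluoro member, -0.29 e, is more negative than that at the transition state of the chloro member, -0.25 e.

Then the end of the step. Each product, `O=C1C(Cl)=CC(=O)[C@@H:1]2[CH2:4][CH:2]=[C:8](Cl)[CH2:7][C@H:3]12` and `O=C1C=C(Cl)C(=O)[C@@H:3]2[CH2:7][C:8](F)=[CH:2][CH2:4][C@H:1]12`, carries a new six-membered ring with its group still on C8. For these two products, the reaction energy in electronic energy between the separate, relaxed molecules of the two sides at ωB97M-V/def2-TZVP//B3LYP-D3(BJ)/def2-SVP in the gas phase for the fluoro member, -44.9 kcal/mol, and that for the chloro member, -45.8 kcal/mol, are about the same.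

A second pair of barriers remains to be set beside the first: the barrier in electronic energy above the separated molecules at B3LYP-D3(BJ)/def2-SVP in the gas phase for the chloro member, 9.6 kcal/mol, is lower than that for the fluoro member, 10.8 kcal/mol.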